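What sits on the reacting atoms? I start from the drawing: `CC[N+:3](=[CH2:9])[O-:8].C[C:6](C(F)(F)F)=[CH2:5]>>CC[N:3]1[CH2:9][C@:6](C)(C(F)(F)F)[CH2:5][O:8]1`. An ethyl group sits on N3, right beside C9 and O8. C9 carries two hydrogens and nothing else. N3 bears a formal plus charge and O8 a formal minus charge. On the other partner, C6 bears a methyl group and a trifluoromethyl group, and C5 is a bare methylene end.

As drawn, from left to right, this step is a 1,3-dipolar cycloaddition of a nitrone to an alkene.

Two bonds form: C9-C6 and O8-C5. C9-N3 drops to a single bond, and C6-C5 drops to a single bond. The product ring holds five atoms: N3, C9, C6, C5 and O8. C6 ends up as a quaternary carbon.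

Now the height of the climb. The forecaster reasoned that a nitrone with a bare carbon should be a fairly reactive dipole. The forecaster expected the quaternary carbon at C6 to cost something at the saddle point. It reasoned that the barrier should sit a bit above that of a plain terminal alkene. As for the end of the step, one would expect two pi bonds to become two sigma bonds and the charge separation of the nitrone to vanish, so the step should run strongly downhill. The forecaster expected the new quaternary centre beside the trifluoromethyl group to trim that energy release somewhat.

I need a reference point before any number. The setting, unless another is named: electronic energy, ωB97M-V/def2-TZVP//B3LYP-D3(BJ)/def2-SVP, the gas phase, with a barrier measured from the separated molecules. The transition state computed for this step is the endo one; the exo one lies lower in energy. Endo and exo go by the alkene's methyl group here, and not by its trifluoromethyl group. Here the calculation arrives at a barrier of 11.9 kcal/mol at ωB97M-V/def2-TZVP//B3LYP-D3(BJ)/def2-SVP in the gas phase, in electronic energy, above the separated molecules. The blind forecast of 15.0 kcal/mol for the barrier in electronic energy above the separated molecules at ωB97M-V/def2-TZVP//B3LYP-D3(BJ)/def2-SVP in the gas phase lies 3.1 kcal/mol over the calculated value.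

I keep the saddle point and change the kind of energy. The first correction gives a barrier of 13.3 kcal/mol at ωB97M-V/def2-TZVP//B3LYP-D3(BJ)/def2-SVP in the gas phase, in electronic energy with zero-point energy, above the separated molecules. Then comes a barrier of 12.7 kcal/mol at ωB97M-V/def2-TZVP//B3LYP-D3(BJ)/def2-SVP in the gas phase, in enthalpy, above the separated molecules. The free energy of activation is the free-energy difference between the saddle point and the separated molecules at a chosen temperature and standard state. I write down a barrier of 26.7 kcal/mol at ωB97M-V/def2-TZVP//B3LYP-D3(BJ)/def2-SVP in the gas phase, in free energy (harmonic, 1 atm), above the separated molecules. With the low modes treated separately, I have a barrier of 27.0 kcal/mol at ωB97M-V/def2-TZVP//B3LYP-D3(BJ)/def2-SVP in the gas phase, in free energy (low modes after Grimme, 1 atm), above the separated molecules. Changing the standard state, I land on a barrier of 24.8 kcal/mol at ωB97M-V/def2-TZVP//B3LYP-D3(BJ)/def2-SVP in the gas phase, in free energy (harmonic, 1 M), above the separated molecules. Both changes applied give a barrier of 25.1 kcal/mol at ωB97M-V/def2-TZVP//B3LYP-D3(BJ)/def2-SVP in the gas phase, in free energy (low modes after Grimme, 1 M), above the separated molecules.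

Now I swap the method. Keeping the structures of the saddle point and of the minima on both sides as B3LYP-D3(BJ)/def2-SVP gave them, the barrier in electronic energy above the separated molecules in the gas phase is 6.4 kcal/mol at B3LYP-D3(BJ)/def2-SVP, 14.0 kcal/mol at B3LYP/6-31G(d), 10.3 kcal/mol at PBE0-D3(BJ)/def2-TZVP, 8.5 kcal/mol at ωB97X-D/def2-SVP and 11.9 kcal/mol at ωB97M-V/def2-TZVP. I take the shifts one at a time. With B3LYP-D3(BJ)/def2-SVP as the reference, B3LYP/6-31G(d)//B3LYP-D3(BJ)/def2-SVP gives a barrier, counted from the separated molecules, that is 7.6 kcal/mol higher, in electronic energy in the gas phase. Next, with B3LYP-D3(BJ)/def2-SVP as the reference, PBE0-D3(BJ)/def2-TZVP//B3LYP-D3(BJ)/def2-SVP gives a barrier, counted from the separated molecules, that is 3.9 kcal/mol higher, in electronic energy in the gas phase. Last, with B3LYP-D3(BJ)/def2-SVP as the reference, ωB97X-D/def2-SVP//B3LYP-D3(BJ)/def2-SVP gives a barrier, counted from the separated molecules, that is 2.1 kcal/mol higher, in electronic energy in the gas phase.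

Where does the step lead? The path ends with a -29.0 kcal/mol reaction energy at ωB97M-V/def2-TZVP//B3LYP-D3(BJ)/def2-SVP in the gas phase, in electronic energy, between the minima at the two ends of the path. The geometry's own method gives a -23.2 kcal/mol reaction energy at B3LYP-D3(BJ)/def2-SVP in the gas phase, in electronic energy, between the minima at the two ends of the path. The separated species show a -34.4 kcal/mol reaction energy at ωB97M-V/def2-TZVP//B3LYP-D3(BJ)/def2-SVP in the gas phase, in electronic energy, between the separate, relaxed molecules of the two sides. The blind forecast of -33.0 kcal/mol for the reaction energy in electronic energy between the separate, relaxed molecules of the two sides at ωB97M-V/def2-TZVP//B3LYP-D3(BJ)/def2-SVP in the gas phase lies 1.4 kcal/mol over the calculated value and counts as a hit.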